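Student: How high is the barrier of this step, and what exactly do we mean by "the barrier"?

Tutor: Start with the drawing: `O=[N+]([O-])c1cccc([C@H:6]([CH:1]=[CH2:4])[S:5][C:2]#[N:3])c1>>O=[N+]([O-])c1cccc(/[CH:6]=[CH:1]/[CH2:4][N:3]=[C:2]=[S:5])c1`. C6 carries a hydrogen, an aryl ring bearing a nitro group, the vinyl group made of C1 and C4, and S5. S5 is bonded to C2, the carbon of the cyano group, whose nitrogen is N3. C4 is the methylene end of the vinyl group.

The step drawn here, read from left to right, is a [3,3]-sigmatropic rearrangement of an allylic cyanate or thiocyanate to an isocyanate or isothiocyanate.

N3-C4 forms and S5-C6 breaks. C1-C4 drops to a single bond, while C6-C1 rises to a double bond. C2-S5 also rises to a double bond, while C2-N3 drops from a triple to a double bond. At the transition state, C6, C1, C4, N3, C2 and S5 form a ring of six atoms.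

The forecaster reasoned that the aryl ring on C6 would stabilise positive charge as the S5-C6 bond stretched. It reasoned that the barrier should therefore sit somewhat below that of an unactivated allyl thiocyanate. The nitro group was thought to offset part of that help. The forecaster expected a downhill reaction. It argued that the isothiocyanate linkage should be more stable than the thiocyanate, and that the conjugated internal alkene should be more stable than the terminal vinyl group.

Now we need a convention for the numbers: the setting, unless another is named: electronic energy, ωB97M-V/def2-TZVP//B3LYP-D3(BJ)/def2-SVP, the gas phase, with a barrier measured from the reactant at its lowest located minimum. The calculation gives a barrier of 22.9 kcal/mol in electronic energy above the reactant at its lowest located minimum at ωB97M-V/def2-TZVP//B3LYP-D3(BJ)/def2-SVP in the gas phase. The blind forecast of 23.0 kcal/mol for the barrier in electronic energy above the reactant at its lowest located minimum at ωB97M-V/def2-TZVP//B3LYP-D3(BJ)/def2-SVP in the gas phase came out 0.1 kcal/mol too high, which counts as a hit.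

Next, the starting point of the count. The path has a minimum of its own at the reactant end, and counting from there gives a barrier of 22.6 kcal/mol in electronic energy above the minimum at the reactant end of the path at ωB97M-V/def2-TZVP//B3LYP-D3(BJ)/def2-SVP in the gas phase.

Now keep the structures and change the method: one set of structures, the saddle point and the minima on both sides as optimised at B3LYP-D3(BJ)/def2-SVP, gives a barrier in electronic energy above the reactant at its lowest located minimum in the gas phase of 12.7 kcal/mol at B3LYP-D3(BJ)/def2-SVP, 10.9 kcal/mol at B3LYP/6-31G(d), 16.9 kcal/mol at PBE0-D3(BJ)/def2-TZVP and 22.9 kcal/mol at ωB97M-V/def2-TZVP. Taking the method behind the geometries as the reference, in electronic energy in the gas phase, the change from B3LYP-D3(BJ)/def2-SVP to B3LYP/6-31G(d)//B3LYP-D3(BJ)/def2-SVP lowers the barrier, counted from the reactant at its lowest located minimum, by 1.8 kcal/mol. In electronic energy in the gas phase, the change from B3LYP-D3(BJ)/def2-SVP to PBE0-D3(BJ)/def2-TZVP//B3LYP-D3(BJ)/def2-SVP raises the barrier, counted from the reactant at its lowest located minimum, by 4.2 kcal/mol.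

Last comes the medium, with two solvents and two continuum models for each. The barrier, counted from the reactant at its lowest located minimum, falls by 1.4 kcal/mol on the way from the gas phase into a conductor-like polarizable continuum model of acetonitrile, at B3LYP-D3(BJ)/def2-SVP, in electronic energy; the barrier, counted from the reactant at its lowest located minimum, falls by 2.8 kcal/mol on the way from the gas phase into the SMD (solvation model based on density) continuum model of acetonitrile, at B3LYP-D3(BJ)/def2-SVP, in electronic energy. For the second solvent, the barrier, counted from the reactant at its lowest located minimum, moves by 0.7 kcal/mol on the way from the gas phase into a conductor-like polarizable continuum model of toluene, at B3LYP-D3(BJ)/def2-SVP, in electronic energy: the two values count as about the same; the barrier, counted from the reactant at its lowest located minimum, falls by 1.8 kcal/mol on the way from the gas phase into the SMD (solvation model based on density) continuum model of toluene, at B3LYP-D3(BJ)/def2-SVP, in electronic energy.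

Where does the step lead? The path ends with a -7.6 kcal/mol reaction energy in electronic energy between the minima at the two ends of the path at ωB97M-V/def2-TZVP//B3LYP-D3(BJ)/def2-SVP in the gas phase. The geometry method yields a -16.7 kcal/mol reaction energy in electronic energy between the minima at the two ends of the path at B3LYP-D3(BJ)/def2-SVP in the gas phase. Beside these stands a -8.4 kcal/mol reaction energy in electronic energy between the reactant and the product, each at its lowest located minimum at ωB97M-V/def2-TZVP//B3LYP-D3(BJ)/def2-SVP in the gas phase. The blind forecast of -10.0 kcal/mol for the reaction energy in electronic energy between the reactant and the product, each at its lowest located minimum at ωB97M-V/def2-TZVP//B3LYP-D3(BJ)/def2-SVP in the gas phase came out 1.6 kcal/mol too low, which counts as a hit.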